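`C1COC([CH2:3][OH:6])O1.C1CC1[CH:5]=[O:1]>>C1COC([CH:3]=[O:6])O1.C1CC1[CH2:5][OH:1]`

`COC(OC)[CH2:3][OH:6].C1CC1[CH:5]=[O:1]>>COC(OC)[CH:3]=[O:6].C1CC1[CH2:5][OH:1]`

As drawn, from left to right, either reaction is an uncatalysed transfer of two hydrogens from an alcohol to a carbonyl group.

The single change between the two structures is the group on C3. The 1,3-dioxolan-2-yl member carries a five-membered ring of three carbons and two oxygens, attached through the ring carbon that stands between the two oxygens. The dimethoxymethyl member carries an open-chain carbon with two methoxy groups and one hydrogen. In both members the alcohol carbon C3 bears O6, with H6 on that oxygen, along with H3 and a further hydrogen. The other reactant is the same in both members: an aldehyde with a cyclopropyl group on its carbonyl carbon. Its carbonyl carbon is C5 and its carbonyl oxygen is O1. In both reactions two bonds form, H3-C5 and H6-O1, and two break, H3-C3 and O6-H6. C3-O6 rises to a double bond, and C5-O1 drops to a single bond. The changed group stands directly on C3, an atom that loses its bond to H3. One product of each reaction is an aldehyde with C3 as its carbonyl carbon and the changed group attached to it. The other, common to both, is cyclopropylmethanol, with the former H3 on C5 and the former H6 on O1.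

At 1.0 kcal/mol or less a gap counts as too close to call; either member's barrier starts from the separated molecules; the geometries come from the gas phase for both media; all barriers here are electronic energies from one level, B3LYP-D3(BJ)/def2-SVP.

In the gas phase the calculation gives 23.1 kcal/mol for the 1,3-dioxolan-2-yl member and 23.7 kcal/mol for the dimethoxymethyl member: the two lie 0.6 kcal/mol apart, too close to call.

The 1,3-dioxolan-2-yl member comes to a barrier of 24.6 kcal/mol in a conductor-like polarizable continuum model of acetonitrile, the dimethoxymethyl member to one of 25.8 kcal/mol; the 1,3-dioxolan-2-yl member's is the lower by 1.2 kcal/mol.

Going from the gas phase to the conductor-like model of acetonitrile, the barrier of the 1,3-dioxolan-2-yl member moves by +1.5 kcal/mol, that of the dimethoxymethyl member by +2.1 kcal/mol; taken as the dimethoxymethyl member's barrier less the 1,3-dioxolan-2-yl member's, the gap is +0.6 kcal/mol in the gas phase and +1.2 kcal/mol in the conductor-like model of acetonitrile, a move of 0.6 kcal/mol.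

For the 250 pairs counted in this class, which 226 reactions make up, the sizes of the moves have these medians: 2.4 kcal/mol for a barrier, 0.4 kcal/mol for a gap; for eight of ten gaps the move is 0.9 kcal/mol or less; the order that is called in the gas phase, in 136 pairs, stands in the conductor-like model of acetonitrile in 111, is turned round in none and is too close to call in 25; the count holds this pair too.

When a further pair of the class is taken up, the gap in the conductor-like model of acetonitrile is estimated as the gap in the gas phase, plus or minus 0.9 kcal/mol in eight cases of ten; a single barrier is another matter: its median move, 2.4 kcal/mol, is at least twice the gap's, 0.4 kcal/mol; the 0.9 kcal/mol comes from the spread of the gaps' moves and holds nothing of the error of the continuum model.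

Worked on this pair: a move of 0.6 kcal/mol, within the 0.9 kcal/mol that eight of ten keep; the order of the two is too close to call in the gas phase and called in the conductor-like model of acetonitrile, with the 1,3-dioxolan-2-yl member the lower.

How often such an estimate holds was counted on some computed cases of the class; for further cases it may hold less often.

On the same geometries the more reliable ωB97M-V/def2-TZVP gives gas-phase barriers of 31.8 kcal/mol for the 1,3-dioxolan-2-yl member and 32.1 kcal/mol for the dimethoxymethyl member.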